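In `O=[CH:2][N:1](O)[CH2:6][OH:4]>>O[N:1]=[CH2:6].O=[CH:2][OH:4]`, the bond to be made is C2-O4, and the bonds to be broken are N1-C2 and C6-O4. The class of this step gathers steps that start from one molecule, drawn from two public data sets and recomputed at one level, in each of which, as here, a carbon-oxygen bond forms, a carbon-nitrogen bond breaks, a carbon-oxygen bond breaks and a carbon-nitrogen single bond becomes a double bond. Of a structure only the changing bonds, and which of them have an atom in common, decide on membership; 10 non-hydrogen atoms is the largest member's size. The reactant is a formamide with two further substituents on its nitrogen. C2 is the formyl carbon: it bears one hydrogen and a doubly bonded oxygen, and a single bond joins it to N1. Besides C2, N1 carries a hydroxyl group and the methylene carbon C6. C6 bears two hydrogens and the hydroxyl oxygen O4, and O4 bears one hydrogen. In the drawing, O4 and C2 are the two ends of the chain O4, C6, N1, C2. The new bond C2-O4 links these ends, and at the saddle point the reacting atoms form a ring of four atoms. C6-N1 rises to a double bond. Two molecules result. One is formaldehyde oxime, in which N1 now bears C6 and its hydroxyl oxygen alone. The other is formic acid, in which O4 is the hydroxyl oxygen on C2. In this class one molecule passes through the saddle point; its barriers here are measured from the minimum at the reactant end of the path, at B3LYP-D3(BJ)/def2-SVP, gas phase, on that level's own geometries and harmonic frequencies. To the electronic barrier is added the change in zero-point energy, the energy that a molecule's vibrations keep even at absolute zero. This step has an electronic barrier of 59.7 kcal/mol; with zero-point energy it stands at 57.3 kcal/mol: a correction of -2.4 kcal/mol. 134 of this class's steps give a median correction of -3.2 kcal/mol; their middle four fifths span -4.0 kcal/mol to -2.3 kcal/mol; the step told here lies inside that range. For a further step of the class: its electronic barrier less 3.2 kcal/mol, margin 0.9 kcal/mol: enough in at least four of five counted steps. What the median correction gives here, 56.5 kcal/mol, misses the computed 57.3 kcal/mol by 0.8 kcal/mol: inside the margin.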